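`[CH2:8]=[N+:3]=[N-:7].CC/[CH:2]=[CH:1]/[N+](=O)[O-]>>CC[C@H:2]1[N:7]=[N:3][CH2:8][C@@H:1]1[N+](=O)[O-]`

`[CH2:8]=[N+:3]=[N-:7].O=[N+]([O-])/[CH:1]=[CH:2]/C1CC1>>O=[N+]([O-])[C@H:1]1[CH2:8][N:3]=[N:7][C@@H:2]1C1CC1`

The two reactions drawn here belong to one class: read from left to right, each is a 1,3-dipolar cycloaddition of a diazo compound to an alkene.

One group separates the two drawings: the ethyl member carries a two-carbon chain on C2 of the alkene, and the cyclopropyl member carries a three-membered carbon ring on that atom. The rest of the starting materials is shared. One partner in both reactions is diazomethane, with its methylene carbon C8 joined to the middle nitrogen N3, and N3 joined to the end nitrogen N7. The other partner in both is a nitroalkene: a double bond joins C1 to C2, and C1 carries the nitro group. Two bonds form in each reaction: C8-C1 forms at one end of the alkene, and N7-C2 forms at the other. C8-N3 drops to a single bond, and C1-C2 drops to a single bond. The changed group sits directly on C2, an atom that gains a bond to N7. Each product has a five-membered ring of three carbons and two nitrogens. Going round it, C1 is bonded to C8, C8 to N3, N3 to N7 by a double bond, N7 to C2, and C2 to C1. The nitro group stays on C1, and the ethyl or cyclopropyl group stays on C2.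

Both levels use one set of geometries, optimised at B3LYP-D3(BJ)/def2-SVP; the numbers compared are electronic energies in the gas phase; a gap is called only where it is larger than 1.0 kcal/mol; both members' barriers are counted from the separated molecules.

The ethyl member comes to a barrier of 9.6 kcal/mol at B3LYP-D3(BJ)/def2-SVP, the cyclopropyl member to one of 10.7 kcal/mol; between the two lies a gap of 1.1 kcal/mol, the ethyl member being the lower.

The ethyl member's barrier stands at 11.9 kcal/mol and the cyclopropyl member's at 13.5 kcal/mol at B3LYP-D3(BJ)/def2-TZVP: the two lie 1.6 kcal/mol apart, and the ethyl member has the lower barrier.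

Between B3LYP-D3(BJ)/def2-SVP and B3LYP-D3(BJ)/def2-TZVP the two barriers move by +2.3 kcal/mol (the ethyl member) and +2.8 kcal/mol (the cyclopropyl member); with its sign, as the cyclopropyl member's barrier less the ethyl member's, the gap reads +1.1 kcal/mol and then +1.6 kcal/mol: a move of 0.5 kcal/mol.

Across 122 counted pairs of 139 reactions in this class, by size, the median move is 2.4 kcal/mol for a barrier and 0.3 kcal/mol for a gap, and eight gaps of ten move by 0.6 kcal/mol or less; the order that is called at B3LYP-D3(BJ)/def2-SVP, in 102 pairs, stands at B3LYP-D3(BJ)/def2-TZVP in 99, is turned round in none and is too close to call in 3; this pair is one of those counted.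

With a further pair of the class in view, carry the gap over from B3LYP-D3(BJ)/def2-SVP to B3LYP-D3(BJ)/def2-TZVP unchanged and allow 0.6 kcal/mol, which covers eight cases of ten; the barriers themselves move at least twice as far: 2.4 kcal/mol in the median against 0.3 kcal/mol; these numbers are on the change of level alone, not on how true either level is.

For this pair the gap's move is 0.5 kcal/mol: within the 0.6 kcal/mol that covers eight cases of ten; the pair's order holds: the ethyl member has the lower barrier at B3LYP-D3(BJ)/def2-SVP and at B3LYP-D3(BJ)/def2-TZVP.

How often such an estimate holds was counted on some computed cases of the class; for further cases it may hold less often.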